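What can be read off the drawn structures before any number is asked for? The methyl member is `C=[C:6](O[C:5](N)=[O:8])[C:3](C)=O`, the hydrogen member `C=[C:6](O[C:5](N)=[O:8])[CH:3]=O`. In both, C6 is an alkene carbon that bears a carbamate oxygen and the carbonyl carbon C3. The carbamate carbon C5 holds an amino group and the doubly bonded O8. The one change sits on C3 itself: a methyl group in one member, a hydrogen in the other. C3 is an atom that gives up one bond and takes on another.

Which bonds must change? The methyl member reacts as `C=[C:6](O[C:5](N)=[O:8])[C:3](C)=O>>C=[C:6]1O[C:5]1(N)[O:8][C:3](C)=O`. C5-C6 forms and closes a three-membered ring with the carbamate oxygen. C3-O8 forms, C6-C3 breaks, and C5-O8 drops to a single bond. The acyl group is bonded to C6 in the reactant and to O8 in the product, and the reacting atoms make a ring of four at the saddle point. The hydrogen member has the same list of bonds.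

What does the group on C3 do to the barrier? What does it do to the two bonds that C3 exchanges? An energy needs its convention named beforehand: energies are given in electronic energy at B3LYP-D3/TZVP in the gas phase, unless something else is named, and a barrier is counted from the reactant as the data set optimised it on its own. The energies are the RGD1 data set's own, at B3LYP-D3/TZVP; the set assigned each saddle point to its reaction with a trained classifier and reports no path followed from any of them at a DFT level; bond orders and charges are ours, at B3LYP-D3(BJ)/def2-SVP on the data set's geometries.

The group stands on C3. The bond to ask about next is C3-O8, the new bond to that carbon, and the calculation gives that C3-O8 at the transition state of the hydrogen member, 1.59 Å, is shorter than that bond at the transition state of the methyl member, 1.64 Å. How long are the other changing bonds beside it? The saddle point of the methyl member shows C5-C6 at 1.77 Å and C3-O8 at 1.64 Å and C6-C3 at 2.11 Å at the transition state of the methyl member. That of the hydrogen member shows C5-C6 at 1.78 Å and C3-O8 at 1.59 Å and C6-C3 at 2.08 Å at the transition state of the hydrogen member.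

A length alone does not tell how much of its change a bond has made, and a second convention is needed: by bond order is meant the Wiberg bond order in the IAO basis, at B3LYP-D3(BJ)/def2-SVP on the data set's geometries. Of the breaking bond at C3 and the ring-closing bond, which has made the greater share of its change? By the calculation, at the transition state of the methyl member, C6-C3 is further along than C5-C6. Likewise, C6-C3 is further along than C5-C6 at the transition state of the hydrogen member. Where does the saddle point stand between the two sides? The calculation finds that the transition state is central in both members. What else can be set side by side? The calculation gives that the two members are about the same in the C5-C6 distance, the C6-C3 distance, the mean share of their change in bond order that the three forming and breaking bonds have made and the synchronicity, all at the transition state.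

What about the product side of each member? According to the calculation, the reaction energy in electronic energy at B3LYP-D3/TZVP in the gas phase (between the molecules of the two sides, each as the data set optimised it on its own) for the methyl member, 38.3 kcal/mol, is lower than that for the hydrogen member, 40.3 kcal/mol.

That leaves the question put at the beginning, how high the barrier is with each group on C3. The calculation gives that the barrier in electronic energy at B3LYP-D3/TZVP in the gas phase (above the reactant as the data set optimised it on its own) for the hydrogen member, 84.6 kcal/mol, and that for the methyl member, 83.7 kcal/mol, are about the same. Stated as a difference, the barrier in electronic energy at B3LYP-D3/TZVP in the gas phase (above the reactant as the data set optimised it on its own) of the methyl member and that of the hydrogen member lie 0.9 kcal/mol apart, which counts as about the same.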